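Read the drawing first, here for the fluoro member: `CO[c:3]1[cH:5][cH:7]o[cH:1]1.FC[CH:9]=[O:2]>>CO[C:3]1=[CH:5][C@@H:7]2O[C@H:1]1[O:2][C@@H:9]2CF`. The furan `CO[c:3]1[cH:5][cH:7]o[cH:1]1` carries a methoxy group on C3, and C3 stands next to C1, one of the two furan carbons that take a new bond. The other is C7, which bears a hydrogen and no other group. The aldehyde `[O:2]=[CH:9]CF` brings C9 and O2. C7-C9 forms and C1-O2 forms, and the old ring oxygen ends up bridging C1 and C7 in `CO[C:3]1=[CH:5][C@@H:7]2O[C@H:1]1[O:2][C@@H:9]2CF`. In that product C9-O2 drops to a single bond and C5-C3 rises to a double bond. The path taken here is the endo one, through a ring of six atoms: C1, C3, C5, C7, C9 and O2.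

The two members differ in one group. Each aldehyde has one carbon attached to C9, and that carbon bears the fluorine in the fluoro member and the 4-chlorophenyl ring in `O=CCc1ccc(Cl)cc1`. The change therefore sits next to a reacting atom and on no atom that gains a bond.

From the structures alone, a forecaster would expect the group to act through its pull on the carbonyl and through its size. The forecaster reasoned that fluorine would draw density from C9 and make the aldehyde a better partner for the furan. It thought the 4-chlorophenyl group would activate the carbonyl only weakly. The aryl ring was also expected to take up more room in the endo arrangement. The forecaster judged that attractive contact between the aryl ring and the furan would offset part of that. The forecaster concluded that the fluoro member would have the lower barrier, and it guessed a figure for the gap.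

The setting, unless another is named: electronic energy, ωB97M-V/def2-TZVP//B3LYP-D3(BJ)/def2-SVP, the gas phase, with a barrier measured from the separated molecules. On the ordering of the pair, the blind forecast that the fluoro member would have the lower barrier holds: the barrier in electronic energy above the separated molecules at ωB97M-V/def2-TZVP//B3LYP-D3(BJ)/def2-SVP in the gas phase for the 4-chlorophenyl member, 22.7 kcal/mol, is higher than that for the fluoro member, 20.7 kcal/mol. The blind forecast of 2.0 kcal/mol for the gap by which the fluoro member would lie below the other, both barriers taken in electronic energy above the separated molecules at ωB97M-V/def2-TZVP//B3LYP-D3(BJ)/def2-SVP in the gas phase, came out exactly right, which counts as a hit. In the calculation, the barrier in electronic energy above the separated molecules at ωB97M-V/def2-TZVP//B3LYP-D3(BJ)/def2-SVP in the gas phase of the 4-chlorophenyl member lies 2.0 kcal/mol above that of the fluoro member.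

Now the transition states, each in turn. The changed group stands next to C9. The bond to ask about is C7-C9, and then C1-O2. By bond order is meant the Wiberg bond order in the IAO basis, by charge the IAO charge, at B3LYP-D3(BJ)/def2-SVP. C7-C9 is further along than C1-O2 at the transition state of the fluoro member, and at the transition state of the 4-chlorophenyl member, C7-C9 is further along than C1-O2. The transition state is central in both members. The two members are about the same in the mean share of their change in bond order that the two forming bonds have made, the charge on C7, the charge on C1, the charge on C9, the charge on O2 and the synchronicity, all at the transition state.

Where the step ends, the reaction energy in electronic energy between the separate, relaxed molecules of the two sides at ωB97M-V/def2-TZVP//B3LYP-D3(BJ)/def2-SVP in the gas phase for the fluoro member, -6.5 kcal/mol, and that for the 4-chlorophenyl member, -6.2 kcal/mol, are about the same. For the same pair, the barrier in electronic energy above the separated molecules at B3LYP-D3(BJ)/def2-SVP in the gas phase for the 4-chlorophenyl member, 19.3 kcal/mol, is higher than that for the fluoro member, 18.2 kcal/mol.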